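Let us start at the whiteboard with what the forecaster could see and what it could not. It had the structures, the bonds that change, the level, the medium and the question; it had no number from the calculation, neither an energy nor a length.

Here is the step as drawn, with the reacting atoms labelled: `COC/[CH:6]=[CH:5]/[CH:4]=[CH:8]/CCC[CH:9]=[CH2:3]>>COC[C@H:6]1[CH2:3][C@H:9]2CCC[C@H:8]2[CH:4]=[CH:5]1`. As drawn, from left to right, this step is an intramolecular Diels-Alder reaction.

Let us walk along the open chain. A methoxymethyl group stands on C6. C6 is double-bonded to C5, C5 is singly bonded to C4, and C4 is double-bonded to C8, so four carbons make up a conjugated unit. From C8 a tether of three methylene groups runs to C9, and C9 is double-bonded to the terminal methylene carbon C3.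

Which bonds must change? Two bonds form in the same step, C8-C9 and C6-C3. C5-C6, C8-C4 and C9-C3 drop to single bonds, and C4-C5 rises to a double bond. The product as drawn holds a six-membered ring fused to a five-membered ring, and the ether side chain stays on the six-membered ring. The two rings meet at C8-C9, and the path we follow has a cis ring fusion.

Now the reasoning from those structures alone. The forecaster reasoned that the plain alkene and the ether-bearing chain would offer no strong polarization. It argued that the climb would be paid for by lost conjugation, by bending the tether and by the unactivated alkene. It thought that a cis fusion would compress the tether somewhat further, and it judged the barrier a little higher for that.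

The partial bonds came next. The forecaster reasoned that the tether would hold C8 and C9 close, and it expected C8-C9 to be the shorter of the two at the saddle point. It thought that the methoxymethyl group on C6 would add a little reluctance, so it expected C6-C3 to stay the longer one. The forecaster judged that both partial bonds would still be long while the ring took shape, and it concluded that the transition state would be central on the path.

Now we open the calculation. How high is the climb? Before any height goes on the board, we fix the convention: here the level is ωB97X-D/def2-TZVP//B3LYP-D3(BJ)/def2-SVP in the gas phase, energies are told in enthalpy and a barrier is measured from the minimum at the reactant end of the path, save where something else is named. The calculation gives a barrier of 24.8 kcal/mol at ωB97X-D/def2-TZVP//B3LYP-D3(BJ)/def2-SVP in the gas phase, in enthalpy, above the minimum at the reactant end of the path. The blind forecast of 26.0 kcal/mol for the barrier in enthalpy above the minimum at the reactant end of the path at ωB97X-D/def2-TZVP//B3LYP-D3(BJ)/def2-SVP in the gas phase proved 1.2 kcal/mol too high, which counts as a hit. Over the whole step we then write down a -34.7 kcal/mol reaction energy at ωB97X-D/def2-TZVP//B3LYP-D3(BJ)/def2-SVP in the gas phase, in enthalpy, between the minima at the two ends of the path.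

Next we go to the two partial bonds at the saddle point, one at a time. The optimised structure has C8-C9 at 2.29 Å at the transition state. For this bond, the forecast of 2.15 Å for C8-C9 proved 0.14 Å too short, which counts as a hit. Its partner comes in with C6-C3 at 2.18 Å. The forecast of 2.30 Å for C6-C3 proved 0.12 Å too long, which counts as a hit. The forecast that C8-C9 would be the shorter of the two and C6-C3 the longer does not hold, however: the order is the reverse. For scale, the bonds of the closed rings stand at C8-C9 at 1.55 Å at the product end of the path and C6-C3 at 1.53 Å.

We need a second convention for the last question: by bond order is meant the Wiberg bond order in the IAO basis, by charge the IAO charge, at B3LYP-D3(BJ)/def2-SVP. On the two new bonds we have C8-C9 with a bond order of 0.33 at the transition state and C6-C3 with a bond order of 0.40. Among the bonds of the old chain we find C8-C4 with a bond order of 1.48, C5-C6 with a bond order of 1.44 and C9-C3 with a bond order of 1.51. Next to them stands C4-C5 with a bond order of 1.40. Let us put the new bonds in percentages: C8-C9 has made 34% of its change in bond order, and C6-C3 has made 40% of its change in bond order. The two forming bonds have made 37% of their change in bond order on average. The pair carries a synchronicity of 0.92 at the transition state. The path has a single stage. On the position of the saddle point along that path, the blind forecast that the transition state would be central does not hold: the transition state is early.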